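`C[C:10](C)=[CH2:4].O=[N+]([O-])c1cccc([C:1](=[O:8])[O:5][OH:7])c1>>C[C:10]1(C)[CH2:4][O:7]1.O=[N+]([O-])c1cccc([C:1]([OH:8])=[O:5])c1`

`C[C:10](C)=[CH2:4].Clc1ccc([C:1](=[O:8])[O:5][OH:7])cc1>>C[C:10]1(C)[CH2:4][O:7]1.Clc1ccc([C:1]([OH:8])=[O:5])cc1`

The two reactions drawn here belong to one class: read from left to right, each is an epoxidation of an alkene by a peracid (the Prilezhaev reaction).

Both reactions start from the same alkene, isobutene, whose double bond joins C10, which carries two methyl groups, to the methylene end C4. The working end of the peracid is the same as well: a carbon C1 with its carbonyl oxygen O8, and a peroxide chain running from C1 through O5 to O7, with H7 on O7. The bond changes are shared by the 3-nitrophenyl member and the 4-chlorophenyl member. O7 goes over to the alkene: C4-O7 and C10-O7 form, and O7-O5 breaks. H7 passes across to the carbonyl oxygen: O7-H7 breaks and H7-O8 forms. In the drawings, C4-C10 drops to a single bond, C1-O8 drops to a single bond, and O5-C1 rises to a double bond.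

The one thing changed is the aryl group on C1. In the 3-nitrophenyl member the ring has a nitro group in the meta position, two ring bonds from the ring carbon attached to C1. In the 4-chlorophenyl member it has a chlorine in the para position, three ring bonds from that carbon. Each substituent therefore stands further off, neither on a reacting atom nor next to one.

One product is the same in both reactions: an epoxide, a three-membered ring of two carbons and one oxygen, with two methyl groups on one ring carbon. The other is the matching carboxylic acid, with the former H7 on O8, O5 as its carbonyl oxygen, and the aryl ring untouched.

Every barrier below is computed at B3LYP-D3(BJ)/def2-SVP in the gas phase; at 1.0 kcal/mol or less a gap counts as too close to call; both kinds of energy rest on the geometries computed at B3LYP-D3(BJ)/def2-SVP, and the harmonic frequencies are computed there too; the zero of both barriers is the separated molecules; for the free energies every molecule counts as an ideal gas at 1 atm and 298.15 K; from two separated molecules a barrier in free energy also counts the free motion that is lost when the two move as one at the saddle point, which the electronic energy leaves out.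

In electronic energy one finds a barrier of 8.0 kcal/mol for the 3-nitrophenyl member and of 9.5 kcal/mol for the 4-chlorophenyl member; the 3-nitrophenyl member's is the lower by 1.5 kcal/mol.

For the 3-nitrophenyl member the barrier in free energy is 18.5 kcal/mol, for the 4-chlorophenyl member it is 19.9 kcal/mol, a gap of 1.4 kcal/mol with the 3-nitrophenyl member as the lower.

From electronic energy to free energy the 3-nitrophenyl member's barrier moves by +10.5 kcal/mol and the 4-chlorophenyl member's by +10.4 kcal/mol; the gap, the 4-chlorophenyl member's barrier less the 3-nitrophenyl member's, goes from +1.5 kcal/mol to +1.4 kcal/mol: a move of 0.1 kcal/mol.

Among 551 counted pairs that 404 reactions of the class form, a barrier's move has a median size of 10.9 kcal/mol, a gap's move one of 0.3 kcal/mol, and eight of ten gaps move by no more than 0.8 kcal/mol; 390 of the pairs have a gap that is called in electronic energy: in free energy the order is kept in 361 of these, turned round in none and too close to call in 29; this pair is one of those counted.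

If a further pair of this class is in question, carry the gap over from electronic energy to free energy unchanged and allow 0.8 kcal/mol, which covers eight cases of ten; the barriers themselves move at least twice as far: 10.9 kcal/mol in the median against 0.3 kcal/mol; none of these numbers says how accurate the harmonic treatment is.

For this pair the gap's move is 0.1 kcal/mol: within the 0.8 kcal/mol that covers eight cases of ten; the order of the two holds, with the 3-nitrophenyl member the lower in electronic energy as in free energy.

How often such an estimate holds was counted on some computed cases of the class; for further cases it may hold less often.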